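A: This ring ketone gives off carbon monoxide; what changes at its atoms, and how far apart are the two reaction energies that people quote for such a step?

B: Begin with the groups at the reacting atoms, in the reaction as drawn: `COc1cccc([C:4]2=[CH:5][CH2:2][C:9](=[O:3])[C@H:6]2C)c1>>COc1cccc(/[C:4]([CH:5]=[CH2:2])=[CH:6]/C)c1.[C-:9]#[O+:3]`. The step drawn here, read from left to right, is a cheletropic loss of carbon monoxide from a cyclic ketone to a diene.

The reactant `COc1cccc([C:4]2=[CH:5][CH2:2][C:9](=[O:3])[C@H:6]2C)c1` is a five-membered cyclic ketone with one carbon-carbon double bond in the ring. The carbonyl carbon C9 carries O3 and has two ring carbons beside it: C2, a methylene, and C6, which bears a methyl group and one hydrogen and is a drawn stereocentre. C4 carries the aryl ring, whose methoxy group stands in the meta position, and C5 carries one hydrogen.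

The product side holds two molecules: the open-chain diene `[CH2:2]=[CH:5]/[C:4](=[CH:6]\C)c1cccc(OC)c1` and carbon monoxide `[C-:9]#[O+:3]`. Two bonds break, C2-C9 and C6-C9. No sigma bond is new: every bond on the product side links atoms already bonded in the reactant. C2-C5 rises to a double bond, and C4-C6 rises to a double bond as well, while C5-C4 drops to a single bond. C9-O3, drawn double in the ketone, is drawn triple in carbon monoxide, with a formal negative charge on C9 and a formal positive charge on O3. C2 becomes the methylene end of the diene. C6 becomes an alkene carbon and is a stereocentre no longer, and the C4-C6 double bond is drawn with the methyl group on the same side as C5.

The geometries, the harmonic frequencies and the energies all come from one level, B3LYP-D3(BJ)/def2-SVP in the gas phase; the class is one in which one molecule becomes two; for both reaction energies the reactant side's energy is taken off the product side's: a difference between the separate, relaxed molecules of the two sides; free energies are for ideal gases at 298.15 K, each species at 1 atm. In electronic energy the reaction energy is 31.8 kcal/mol, in free energy 16.5 kcal/mol: this step's correction comes to -15.3 kcal/mol. The entropy term alone comes to -12.7 kcal/mol: two molecules move and turn freely where one did, and what was vibration is now free motion; zero-point energy and thermal enthalpy make up the other -2.6 kcal/mol of the correction. Leaving the class aside and counting all 8,144 computed steps in which one molecule becomes two, none larger than 24 non-hydrogen atoms, the median of the corrections is -15.1 kcal/mol and four in five fall between -17.1 kcal/mol and -13.3 kcal/mol; so a step of no known class is estimated by its electronic reaction energy less 15.1 kcal/mol, with 2.0 kcal/mol as the margin. That margin comes from the steps counted, most of which lose a small molecule, and does not hold for every class: many steps that split a molecule take off about 18 kcal/mol. For the 454 steps counted in this class alone the correction has a median of -14.8 kcal/mol and spans -15.3 kcal/mol to -14.1 kcal/mol in four cases of five; this step lies at the lower end of that range. The class's rule gives a further step's reaction energy in free energy as its electronic reaction energy less 14.8 kcal/mol, give or take 0.7 kcal/mol, that range's farthest reach from its median; what the margin covers is the correction's spread, not the error of a reaction energy. On this step, by the count of molecules alone, 31.8 kcal/mol less 15.1 kcal/mol gives 16.7 kcal/mol, 0.2 kcal/mol from the computed 16.5 kcal/mol: inside the count's margin of 2.0 kcal/mol. With the class known, 31.8 kcal/mol less 14.8 kcal/mol comes to 17.0 kcal/mol, which leaves 0.5 kcal/mol to the computed 16.5 kcal/mol, inside the class's margin of 0.7 kcal/mol; on this step the rule by the count of molecules is the closer of the two. This step's electronic reaction energy is better taken from ωB97M-V/def2-TZVP, which on the same geometries gives +26.8 kcal/mol.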